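Let us start with what is drawn. Our reactant is `[H]/N=C\C(C)=C(O)O`, with labels `[H]/[N:3]=[CH:7]\[C:2](C)=[C:4](O)O`. N3 carries one hydrogen and is doubly bonded to C7, which bears a hydrogen of its own. C7 is singly bonded to C2, the carbon with the methyl group. C2 is doubly bonded to C4, and C4 holds two hydroxyl groups. The product is `C[C:2]1=[CH:7][NH:3][C:4]1(O)O`. We see a ring of four atoms there: N3, C7, C2 and C4.

What has to happen is plain from the two drawings. C4-N3 forms. C4-C2 drops to a single bond, C2-C7 rises to a double bond, and C7-N3 drops to a single bond. The hydrogen on N3 stays where it is, and so do both hydroxyl groups on C4.

Before we look at any number, we retell what somebody said who saw only these drawings. The forecaster reasoned that the chain of four atoms closes at its two ends in a four-electron ring closure with a single new bond. It reasoned that no hydrogen moves, so the path should run as one motion with no hidden intermediate. The forecaster expected a costly climb, since a small ring would be paid for by lost conjugation and by two flat centres turning pyramidal. The forecaster argued that the oxygen lone pairs stabilize the double bond to be given up, and that nitrogen should be a poorer end than carbon for this overlap. The forecaster thought the product would lie above the reactant, so the transition state should look like the product.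

Now we walk the path, and we keep our eyes on the two ends of the chain. Two conventions: energies are given in electronic energy at B3LYP-D3(BJ)/def2-SVP in the gas phase, unless something else is named, and a barrier is counted from the minimum at the reactant end of the path. Also, the bond orders are of Wiberg's kind, in the IAO basis.

Where do N3 and C4 stand near the start of the stretch? The calculation finds that 24% into the stretch of the path in which the bonds change, the electronic energy at B3LYP-D3(BJ)/def2-SVP in the gas phase stands at 43.3 kcal/mol above the minimum at the reactant end of the path; C4-N3 is 2.34 Å long (bond order 0.24).

Next we ask where the top is. By the calculation, the transition state lies at 41% of the stretch of the path in which the bonds change. On its position: the blind forecast that the transition state would be late does not hold: judged by how far the bond changes have come, the transition state is central.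

How high is that top? The calculation gives a 48.3 kcal/mol barrier in electronic energy above the minimum at the reactant end of the path at B3LYP-D3(BJ)/def2-SVP in the gas phase. On the same geometries it gives a 47.9 kcal/mol barrier in electronic energy above the minimum at the reactant end of the path at ωB97M-V/def2-TZVP//B3LYP-D3(BJ)/def2-SVP in the gas phase. On the height: the blind forecast of 42.0 kcal/mol for the barrier in electronic energy above the minimum at the reactant end of the path at B3LYP-D3(BJ)/def2-SVP in the gas phase came out 6.3 kcal/mol too low.

Then we go on toward the ring and look at the new bond once again. The calculation finds that 98% into the stretch of the path in which the bonds change, the electronic energy at B3LYP-D3(BJ)/def2-SVP in the gas phase stands at 27.2 kcal/mol above the minimum at the reactant end of the path; C4-N3 is 1.62 Å long (bond order 0.85).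

What remains is the shape of the whole path: the blind forecast that the path would run in one stage holds: the path has a single stage.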